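`[N-:1]=[N+:2]=[O:5].COc1cccc([C:4]#[C:3]C)c1`

The ring to look at is made of five atoms, N1, N2, O5, C3 and C4, and they are the ones in which the bonds change: `[N-:1]=[N+:2]=[O:5].COc1cccc([C:4]#[C:3]C)c1>>COc1cccc(-[c:4]2[n:1][n:2][o:5][c:3]2C)c1`.

The step drawn here, read from left to right, is a 1,3-dipolar cycloaddition of nitrous oxide to an alkyne.

Left side, two molecules. Nitrous oxide is a chain of three atoms with N2 in the middle, drawn with a double bond on each side of N2, a negative formal charge on N1 and a positive formal charge on N2. The other molecule is an alkyne whose triple bond runs between C3 and C4. C3 bears a methyl group. C4 bears a benzene ring, and that ring has a methoxy group meta to C4.

Right side, one neutral molecule, with a five-membered ring of two nitrogens, one oxygen and two carbons. Two bonds are new here. O5-C3 forms between the oxygen end of the chain and the methyl-bearing carbon. N1-C4 forms between the nitrogen end of the chain and the aryl-bearing carbon. No pair of bonded atoms comes apart in the drawing. O5-N2 drops to a single bond, and the old triple bond C3-C4 drops to a double bond in the ring. Both formal charges of nitrous oxide are gone in the product.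

Geometries, harmonic frequencies and energies are all computed at B3LYP-D3(BJ)/def2-SVP in the gas phase; a reaction energy here is the product side's energy less the reactant side's, taken between the separate, relaxed molecules of the two sides; throughout this class two molecules become one.

The correction of this step is +3.5 kcal/mol: its reaction energy is -44.9 kcal/mol in electronic energy and -41.4 kcal/mol with zero-point energy.

Every vibration keeps some energy even at absolute zero, its zero-point energy; one molecule made from two has more vibrations than the two had together.

Leaving the class aside and counting all 22,029 computed steps in which two molecules become one, none larger than 28 non-hydrogen atoms, +4.5 kcal/mol is the median correction, and from +3.4 kcal/mol to +5.6 kcal/mol lie four in five; for a similar step of a class not counted here: add 4.5 kcal/mol to its electronic reaction energy; margin 1.1 kcal/mol. That count is mostly of cycloadditions, though, and a whole class of any kind can lie outside its margin.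

Among 56 counted steps of this class the median correction is +3.5 kcal/mol; +3.2 kcal/mol to +3.9 kcal/mol holds four in five; the step told here stands inside that range.

On a further step of the class the estimate of the reaction energy with zero-point energy is its electronic reaction energy plus 3.5 kcal/mol, give or take 0.4 kcal/mol (how far that range reaches from its median); a margin here is on the correction alone, not on the reaction energy's own accuracy.

The coarser rule, worked on this step, gives -40.4 kcal/mol where the calculation has -41.4 kcal/mol: 1.0 kcal/mol apart, inside the coarser rule's margin of 1.1 kcal/mol.

With the class's median, -44.9 kcal/mol plus 3.5 kcal/mol, the estimate for this step, -41.4 kcal/mol, meets the computed value to the tenth; here the class's rule comes nearer.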